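`[Pd:1](<-[C:4]1N(c2c(C(C)C)cccc2C(C)C)C=CN1c1c(cccc1C(C)C)C(C)C)([Br:6])[CH2:2][CH2:3]c1sc2c(c1)NC(=NS2(=O)=O)NC(CC)(C)C`

Begin with what stays the same on both sides of this step. The thiophene ring on C3 stays fused to its six-membered partner, which holds the sulfonyl group and a tertiary pentylamino chain. The five-membered ring of C4 also stays whole, with an aryl wing on each nitrogen, and Br6 stays on palladium. Here is the step. `[Pd:1](<-[C:4]1N(c2c(C(C)C)cccc2C(C)C)C=CN1c1c(cccc1C(C)C)C(C)C)([Br:6])[CH2:2][CH2:3]c1sc2c(c1)NC(=NS2(=O)=O)NC(CC)(C)C>>[PdH:1]<-1([Br:6])(<-[CH2:2]=[CH:3]1c1sc2S(=O)(=O)N=C(Nc2c1)NC(CC)(C)C)<-[C:4]1N(c2c(cccc2C(C)C)C(C)C)C=CN1c1c(cccc1C(C)C)C(C)C` the neural network potential OrbMol v2 yielded the energies and structures. What kind of step is it? The step is the loss of a beta hydrogen from a palladium alkyl to the metal. And what sits on the metal? In the starting complex Pd1 carries a bis(diisopropylphenyl) imidazolylidene carbene and bromide. The drawing omits it, but at the start H3 and C3 are already held by Pd1, an agostic contact. As drawn, Pd1-H3 forms, and C3-H3 breaks; C3 joins Pd1 as part of the bound alkene. At the start C2 stands across Pd1 from C4, at the end the former H3 from Br6, and no rearranged form was calculated. Just this step of the cycle was calculated.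

A forecast came first, made from a note on the starting form, the drawing and the kind of step, with no number in view. The forecaster saw the start as already primed: with H3 on the metal, no open site or rotation was needed, only further stretching of the weakened C3-H3 bond as Pd1-H3 tightened, and that pointed to a small barrier. C2 lay opposite the carbene carbon C4, two strong donors competing across the metal, which seemed to weaken the Pd1-C2 bond and favour its change into a weaker side-on hold, while the moving hydrogen would end comfortably opposite the weak donor bromide. The electron-rich thienyl ring at C3 was judged to steady the positive character developing there and to conjugate with the new alkene, trimming both the barrier and the uphill cost a little. Against that stood the lost carbon-hydrogen bond, the modest hold of the alkene on palladium opposite a powerful carbene, and the aryl wings crowding the metal, and the forecaster settled on a slightly uphill step. A mildly uphill step implied a late saddle point, with Pd1-H3 almost a finished bond and C3-H3 well stretched.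

Now the calculation. OrbMol v2 approximates ωB97M-V/def2-TZVPD; a small network taught at this level on similar steps corrected its electronic energies. What does the climb cost? Barriers start from the first minimum, in gas-phase electronic energy. From there you face a climb of 3.4 kcal/mol to the saddle point. The path was followed from one initial conformer. The guess of 5.5 kcal/mol for the barrier proved 2.1 kcal/mol too high. And where does the step end? The second minimum sits 6.6 kcal/mol below the first. The forecast of 3.5 kcal/mol for the end minus the start turned out 10.1 kcal/mol too high. Zero-point energy is not part of the electronic energies, and a hydrogen moves in this step.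

Turn now to the distances, beginning with the bond that breaks. C3-H3 goes from 1.20 Å in the first minimum to 1.64 Å in the transition state. The guess of 1.48 Å for C3-H3 in the transition structure came out 0.16 Å too short. What about the bond that forms? Pd1-H3 is 1.55 Å at the transition state and 1.53 Å in the second minimum. The forecast of 1.58 Å for Pd1-H3 at the saddle came out 0.03 Å too long. How does the metal hold the carbon chain along the way? Pd1-C3 is 2.30 Å in the first minimum and 2.24 Å at the saddle. Pd1-C2 runs from 2.01 Å in the first minimum to 2.13 Å at the saddle and to 2.26 Å in the second minimum. C2-C3 is 1.40 Å at the transition state, against 1.48 Å in the first minimum and 1.36 Å in the second minimum. And what do the two ligands that stay do? Pd1-C4 passes from 2.12 Å in the first minimum to 2.08 Å at the saddle and to 2.01 Å in the second minimum. Pd1-Br6 is 2.44 Å in the first minimum, 2.51 Å in the transition state and 2.55 Å in the second minimum.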